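How high is the barrier of the step `[H]/N=[C:4](\[N:2]=[C:5]=O)[CH2:6]O>>N=[C:4]=[N:2][C:5](=O)[CH2:6]O`, how far does that figure depend on the way it is calculated, and what is to be allowed for on a next step of its class? The step has to make one bond and break one: C6-C5 forms and C6-C4 breaks. In the same step C4-N2 rises to a double bond and N2-C5 drops to a single bond. What is called its class here: steps of two public data sets, computed anew, whose bonds form, break and change in order between the same elements and in the same pattern as this one's. The reactant is an open chain built on C4, an imine carbon. As drawn, C4 bears a double bond to an imine nitrogen that carries one hydrogen, a single bond to N2 and a single bond to C6. C6 is a methylene carbon with a hydroxyl group on it, and this hydroxymethyl group is what shifts. N2 carries no hydrogen and links C4 to C5. C5 is the central carbon of an isocyanate group, with double bonds to N2 and to the terminal oxygen. Neither molecule carries a formal charge, and the step is an isomerisation of a single molecule: no atom enters or leaves. The imine nitrogen keeps its double bond to C4, the oxygen on C5 keeps its double bond, and the hydroxyl group stays on C6. At the saddle point C4, N2, C5 and C6 form a ring of four atoms. The product is an open-chain acyl carbodiimide: C5 now bears C6, N2 and its oxygen as a carbonyl carbon, and C4 bears only its two nitrogens, with a double bond to each. Electronic energies in the gas phase, barriers from the minimum at the reactant end of the path; both levels on geometries from B3LYP-D3(BJ)/def2-SVP. From M06-2X/def2-TZVP to ωB97M-V/def2-TZVP this step's barrier goes from 82.6 kcal/mol to 82.5 kcal/mol: by -0.1 kcal/mol. Among the 135 steps of its class computed alike the median move is +0.7 kcal/mol; between -1.7 kcal/mol and +2.5 kcal/mol lie eight of ten: this step lies inside that span. The barrier at M06-2X/def2-TZVP with the class's median added came within 2.4 kcal/mol of the barrier at ωB97M-V/def2-TZVP in eight of ten or more of these steps: allow for as much on a next step of the class. On this step itself 82.6 kcal/mol with the median added gives 83.3 kcal/mol, 0.8 kcal/mol from the 82.5 kcal/mol at ωB97M-V/def2-TZVP: within that allowance; taken as it is, the barrier at M06-2X/def2-TZVP misses that at ωB97M-V/def2-TZVP by 0.1 kcal/mol; this step is itself among the 135 steps counted.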